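I take the step as drawn: `C/[CH:7]=[N+:5]1/CCC(=O)[N-:9]1.[CH2:2]=[O:3]>>C[C@H:7]1[N:5]2CCC(=O)[N:9]2[O:3][CH2:2]1`. C7 carries a methyl group and one hydrogen, and it is double-bonded to N5. N5 holds the formal plus charge and is bonded directly to N9. N9 holds the formal minus charge and sits beside the ring carbonyl group. Both nitrogens belong to one five-membered ring. In the partner, C2 carries two hydrogens and is double-bonded to O3.

As drawn, from left to right, this step is a 1,3-dipolar cycloaddition of an azomethine imine to a carbonyl group. This way round is one of two ways in which these two partners could add; calculation alone does not settle which way such partners take in an experiment.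

I read the product next. C7-C2 forms and N9-O3 forms. C7-N5 drops to a single bond, and C2-O3 drops to a single bond. A new ring closes through C7, N5, N9, O3 and C2.

The saddle point and the minima on both sides were optimised at B3LYP-D3(BJ)/def2-SVP in the gas phase. Every other level is a single point on those structures. How high is the barrier at each level? What is the reaction energy at each?

Energies are given in electronic energy at B3LYP-D3(BJ)/def2-SVP in the gas phase and a barrier is counted from the separated molecules, unless something else is named. I start with the geometry's own level, where the step has a 15.1 kcal/mol barrier in electronic energy above the separated molecules at B3LYP-D3(BJ)/def2-SVP in the gas phase. I go one level at a time. My next entry is a 20.7 kcal/mol barrier in electronic energy above the separated molecules at B3LYP/def2-SVP//B3LYP-D3(BJ)/def2-SVP in the gas phase. With another basis set I write down a 19.3 kcal/mol barrier in electronic energy above the separated molecules at B3LYP-D3(BJ)/def2-TZVP//B3LYP-D3(BJ)/def2-SVP in the gas phase. With another functional I write down a 12.4 kcal/mol barrier in electronic energy above the separated molecules at PBE0-D3(BJ)/def2-SVP//B3LYP-D3(BJ)/def2-SVP in the gas phase. The last functional gives a 16.3 kcal/mol barrier in electronic energy above the separated molecules at ωB97X-D/def2-SVP//B3LYP-D3(BJ)/def2-SVP in the gas phase. With its other basis set I note an 18.1 kcal/mol barrier in electronic energy above the separated molecules at ωB97X-D/6-311+G(d,p)//B3LYP-D3(BJ)/def2-SVP in the gas phase.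

Now the two ends of the step. I start from a reaction energy of 10.0 kcal/mol in electronic energy between the separate, relaxed molecules of the two sides at B3LYP-D3(BJ)/def2-SVP in the gas phase. Then comes a reaction energy of 15.2 kcal/mol in electronic energy between the separate, relaxed molecules of the two sides at B3LYP/def2-SVP//B3LYP-D3(BJ)/def2-SVP in the gas phase. Next I note a reaction energy of 15.9 kcal/mol in electronic energy between the separate, relaxed molecules of the two sides at B3LYP-D3(BJ)/def2-TZVP//B3LYP-D3(BJ)/def2-SVP in the gas phase. After that stands a reaction energy of 2.8 kcal/mol in electronic energy between the separate, relaxed molecules of the two sides at PBE0-D3(BJ)/def2-SVP//B3LYP-D3(BJ)/def2-SVP in the gas phase. The list goes on with a reaction energy of 4.1 kcal/mol in electronic energy between the separate, relaxed molecules of the two sides at ωB97X-D/def2-SVP//B3LYP-D3(BJ)/def2-SVP in the gas phase. It closes with a reaction energy of 8.8 kcal/mol in electronic energy between the separate, relaxed molecules of the two sides at ωB97X-D/6-311+G(d,p)//B3LYP-D3(BJ)/def2-SVP in the gas phase.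

Now I set each barrier against the geometry's own level, in the same order. In electronic energy in the gas phase, the change from B3LYP-D3(BJ)/def2-SVP to B3LYP/def2-SVP//B3LYP-D3(BJ)/def2-SVP raises the barrier, counted from the separated molecules, by 5.6 kcal/mol. For the other basis set, in electronic energy in the gas phase, the change from B3LYP-D3(BJ)/def2-SVP to B3LYP-D3(BJ)/def2-TZVP//B3LYP-D3(BJ)/def2-SVP raises the barrier, counted from the separated molecules, by 4.2 kcal/mol. For the next functional, in electronic energy in the gas phase, the change from B3LYP-D3(BJ)/def2-SVP to PBE0-D3(BJ)/def2-SVP//B3LYP-D3(BJ)/def2-SVP lowers the barrier, counted from the separated molecules, by 2.7 kcal/mol. For the last functional, in electronic energy in the gas phase, the change from B3LYP-D3(BJ)/def2-SVP to ωB97X-D/def2-SVP//B3LYP-D3(BJ)/def2-SVP raises the barrier, counted from the separated molecules, by 1.2 kcal/mol. And with its other basis set, in electronic energy in the gas phase, the change from B3LYP-D3(BJ)/def2-SVP to ωB97X-D/6-311+G(d,p)//B3LYP-D3(BJ)/def2-SVP raises the barrier, counted from the separated molecules, by 3.0 kcal/mol.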